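`c1([CH2:3][N:4]([CH:6]2[CH2:7]C2)[C:5](=[O:1])[C@@H:2]2OCCNC2)cn(c2ccncc21)CCCOC`

A morpholine ring meets the carbonyl carbon C5 through its ring carbon C2, and the amide nitrogen N4 carries a cyclopropyl ring through C6 and a methylene, C3, that leads to a fused heteroaromatic ring system with a methoxypropyl chain on its ring nitrogen. The molecule is `c1([CH2:3][N:4]([CH:6]2[CH2:7]C2)[C:5](=[O:1])[C@@H:2]2OCCNC2)cn(c2ccncc21)CCCOC`, and the moving part is the bond C5-N4. What happens here is a turn around the bond from carbon to nitrogen in a tertiary amide. Start and end share this drawing. Both energies and geometries rest on OrbMol v2, a neural network potential.

The forecaster began from the partial double bond between the carbonyl and the nitrogen lone pair, reasoning that turning about C5-N4 had to give it up and that this loss set most of the barrier. With nothing around the molecule to stabilise the polar ground state, the forecaster placed the barrier lower than a surrounding medium would give, then pushed it down further, judging that crowding among the nitrogen substituents and the acyl carbon C2 strained the starting form and eased at the saddle. The ring oxygen on C2 seemed a lesser and uncertain influence, since it made the carbonyl carbon hungrier for the lone pair and pushed slightly the other way, and the cyclopropyl group was thought to hold its nitrogen a little differently from an ordinary alkyl group. For the end against the start, the forecaster noted that the swap moved the branched C6 beside the oxygen, its usual liking, while the methylene C3 carried a large ring system and the cyclopropyl ring was tied back and small, and so judged the forms close, with the end slightly ahead. At the saddle the forecaster pictured the nitrogen turning pyramidal and the C5-N4 bond stretching as its double-bond character went.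

C3 and C6 trade places: C3 is on the side of O1 in the first minimum, C6 in the second minimum. The zero is the starting form, in gas-phase electronic energy, unless noted. The path crosses a saddle point 23.1 kcal/mol above the start in electronic energy and carries a free energy barrier of 23.0 kcal/mol at 298 K (low modes treated after Grimme). One starting conformer stands behind the barrier. The guess for the barrier in electronic energy, 16.5 kcal/mol, came out 6.6 kcal/mol too low. The step ends 4.5 kcal/mol above its start in electronic energy, which leaves 18.6 kcal/mol in electronic energy for the reverse step. In free energy at 298 K the end lies at 3.8 kcal/mol against the start. The forecast of -0.4 kcal/mol for end minus start in electronic energy came out 4.9 kcal/mol too low. The potential aims to copy ωB97M-V with def2-TZVPD. The geometry along the path reads as follows. C5-N4 is 1.35 Å in the first minimum, 1.43 Å at the saddle point and 1.37 Å in the second minimum. The guess for the axis at the saddle point, 1.45 Å, came out 0.02 Å too long. The sum of the three bond angles at N4 goes from 360° in the first minimum to about 350° at the saddle point and to 357° in the second minimum. At the transition state both groups on N4 lean toward O1, one on each face of the carbonyl plane. The dihedral angle O1-C5-N4-C3 moves from about 0° in the first minimum to 82° in the transition structure and to about -160° in the second minimum, and the torsion O1-C5-N4-C6 moves from about 180° in the first minimum to -61° in the transition structure and to about 0° in the second minimum. A turn about C5-C2 comes with the motion, and N4-C6 turns as well on the way. The torsion C3-N4-C6-C7 reads -74° at the transition state, against about -120° in the first minimum and about -125° in the second minimum. C5-C2 comes to 1.52 Å at the transition state, against 1.53 Å in the first minimum and 1.52 Å in the second minimum. C5-O1 moves from 1.23 Å through 1.20 Å in the transition structure to 1.22 Å. Only one of the two paths over the top was computed.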